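Let us begin with what the two paths share: the same two molecules, `C[C:1](C)=[S+:7][O-:3]` and `COCC[C:8]#[CH:2]`. Look at the labels in the first of them. C1 carries two methyl groups and is drawn with a double bond to S7. S7 carries the formal positive charge and O3 the formal negative one. Now the second molecule. It has a carbon-carbon triple bond, with C2 at the end, bearing a hydrogen, and C8 as the substituted carbon, bearing a two-carbon chain that ends in a methoxy group.

What must happen in any case? C1 and O3 each take up a new bond to one carbon of the triple bond. A ring of five atoms closes, made of C1, S7, O3, C2 and C8. C1-S7 drops to a single bond, and the triple bond ends up as a double bond in the ring.

Where, then, is the fork? It lies in which end of the triple bond meets which end of the other molecule. You can draw one way like this: `C[C:1](C)=[S+:7][O-:3].COCC[C:8]#[CH:2]>>COCC[C:8]1=[CH:2][C:1](C)(C)[S:7][O:3]1`. This is the substituted carbon at oxygen path: O3-C8 forms, C1-C2 forms, and the product is `COCCC1=CC(C)(C)SO1`. The other way swaps the partners: `C[C:1](C)=[S+:7][O-:3].COCC[C:8]#[CH:2]>>COCC[C:8]1=[CH:2][O:3][S:7][C:1]1(C)C`. This is the substituted carbon at carbon path: C1-C8 forms, O3-C2 forms, and the product is `COCCC1=COSC1(C)C`.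

Three questions are open for you now. How far have the new bonds come at each transition state? How high is each barrier? And in what do the two transition states differ?

One word on terms, now that we come to charges and the progress of bonds: by bond order is meant the Wiberg bond order in the IAO basis, by charge the IAO charge, at B3LYP-D3(BJ)/def2-SVP. In both transition states the reacting atoms form a ring of five atoms. Take the substituted carbon at oxygen path, whose optimised structure has C1-C2 at 2.16 Å and O3-C8 at 2.26 Å at the transition state of the substituted carbon at oxygen path. Turn to the other path, and you find C1-C8 at 2.29 Å and O3-C2 at 2.07 Å at the transition state of the substituted carbon at carbon path. How do its two new bonds stand to each other? C1-C8 and O3-C2 are about equally far along at the transition state of the substituted carbon at carbon path. And where do the saddle points lie along the paths? The transition state is early in both paths.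

Now the energies. Unless something else is named, an energy here is an electronic energy at ωB97M-V/def2-TZVP on geometries from B3LYP-D3(BJ)/def2-SVP in the gas phase and a barrier is counted from the separated molecules. Put the two paths side by side: from the substituted carbon at carbon path to the substituted carbon at oxygen path the barrier in electronic energy above the separated molecules at ωB97M-V/def2-TZVP//B3LYP-D3(BJ)/def2-SVP in the gas phase goes down by 1.3 kcal/mol, from 25.4 kcal/mol to 24.1 kcal/mol. As for the verdict, the substituted carbon at oxygen path is favoured over the substituted carbon at carbon path, of the paths computed. What about the two ring products? The reaction energy in electronic energy between the separate, relaxed molecules of the two sides at ωB97M-V/def2-TZVP//B3LYP-D3(BJ)/def2-SVP in the gas phase on the substituted carbon at oxygen path, -48.2 kcal/mol, is lower than that on the substituted carbon at carbon path, -45.4 kcal/mol. Here is a second pair of barriers, for you to set beside the pair you have just seen: the barrier in electronic energy above the separated molecules at B3LYP-D3(BJ)/def2-SVP in the gas phase on the substituted carbon at carbon path, 15.5 kcal/mol, is higher than that on the substituted carbon at oxygen path, 14.4 kcal/mol.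

What differs between the two transition states? Start with C1: the charge on C1 at the transition state of the substituted carbon at carbon path, -0.10 e, and that at the transition state of the substituted carbon at oxygen path, -0.09 e, are about the same. Next, the carbons of the triple bond. The substituted carbon at oxygen path has C2 with a charge of -0.26 e at the transition state of the substituted carbon at oxygen path and C8 with a charge of 0.06 e. The substituted carbon at carbon path has C2 with a charge of -0.14 e at the transition state of the substituted carbon at carbon path and C8 with a charge of -0.09 e. Last comes O3, the atom drawn with the formal negative charge in `C[C:1](C)=[S+:7][O-:3]`. The charge on O3 at the transition state of the substituted carbon at oxygen path, -0.74 e, is more negative than that at the transition state of the substituted carbon at carbon path, -0.69 e. Does the charge on O3 go along with the barrier here?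

In this pair the lower barrier in electronic energy above the separated molecules at ωB97M-V/def2-TZVP//B3LYP-D3(BJ)/def2-SVP in the gas phase goes with the more negative charge on O3 at the transition state.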